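The bonds to be made and broken are named by atom label in the reaction as drawn: `Brc1ccc([C:2]([CH:6]=[C:3]=[O:9])=[O:5])cc1.CO[C:7]#[CH:10]>>CO[c:7]1[o:5][c:2](-c2ccc(Br)cc2)[cH:6][c:3](=[O:9])[cH:10]1`. The step drawn here, read from left to right, is a [4+2] cycloaddition of an alpha-oxoketene with an alkyne to a 4H-pyran-4-one. Two bonds form, O5-C7 and C3-C10, and no bond breaks. The oxoketene `[O:9]=[C:3]=[CH:6][C:2](=[O:5])c1ccc(Br)cc1` carries a chain of four atoms, O5, C2, C6 and C3, that ends in the ketene unit. O5 is the ketone oxygen, doubly bonded to C2. C2 is also bonded to C6 and to a para-bromophenyl group. C6 bears one hydrogen and is doubly bonded to C3, and C3 bears no hydrogen, with a second double bond to O9. The alkyne `[CH:10]#[C:7]OC` is a terminal one: C7 carries the methoxy group through its oxygen, C10 carries one hydrogen, and a triple bond joins the two. The ends of the oxoketene chain, O5 and C3, are the atoms that meet the alkyne: O5 bonds to the methoxy-bearing C7, and C3 bonds to the hydrogen-bearing C10. Along the chain, O5-C2 drops to a single bond, C2-C6 rises to a double bond and C6-C3 drops to a single bond, while the triple bond C7-C10 becomes a double bond. The product `CO[c:7]1[cH:10][c:3](=[O:9])[cH:6][c:2](-c2ccc(Br)cc2)[o:5]1` has a new six-membered ring closed through O5, which now links C2 and C7 as the ring oxygen. C3 stands in this ring as a carbonyl carbon bearing O9, flanked by C6 and C10. Barriers from the separated molecules, in electronic energy, in the gas phase, on geometries optimised at B3LYP-D3(BJ)/def2-SVP. +6.8 kcal/mol: by so much this step's barrier moves from B3LYP-D3(BJ)/def2-SVP, 2.6 kcal/mol, to ωB97M-V/def2-TZVP, 9.4 kcal/mol. Over 47 steps of the class, computed alike, that change has a median of +7.3 kcal/mol; its middle eight tenths run from +6.1 kcal/mol to +8.3 kcal/mol: this step lies inside that span. For a next step of this class computed alike: add the class's median to the barrier at B3LYP-D3(BJ)/def2-SVP and allow for 1.2 kcal/mol: so near the sum came to the barrier at ωB97M-V/def2-TZVP in eight of ten or more of these steps. For this step too the sum came within the allowance: 9.9 kcal/mol, 0.5 kcal/mol from its barrier at ωB97M-V/def2-TZVP.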